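`CC/[CH:5]=[CH:4]/[CH2:9][SiH2:6]C`

In the reactant as drawn, Si6 carries a methyl group and two hydrogens and is bonded to the methylene carbon C9. C9 is joined to C4, and C4 is doubly bonded to C5, which bears an ethyl group. The step is written as `CC/[CH:5]=[CH:4]/[CH2:9][SiH2:6]C>>CC[C@@H:5]([CH:4]=[CH2:9])[SiH2:6]C`. The step drawn here, read from left to right, is a 1,3-silyl shift of an allylsilane. Reading the two sides against each other, Si6-C5 forms and Si6-C9 breaks in this step, while C4-C5 drops to a single bond and C9-C4 rises to a double bond. C5 then carries the ethyl group, the silicon and a vinyl group.

How high is the barrier to this shift? And when one saddle point can be quoted in several ways, which number does the word "barrier" refer to? Barriers are counted from the reactant at its lowest located minimum; unless something else is named they are given in electronic energy, in the gas phase, at ωB97M-V/def2-TZVP//B3LYP-D3(BJ)/def2-SVP. On that footing, the calculation gives a barrier in electronic energy above the reactant at its lowest located minimum at ωB97M-V/def2-TZVP//B3LYP-D3(BJ)/def2-SVP in the gas phase that comes to 48.0 kcal/mol.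

Each kind of energy can now be taken in turn, starting from this bare electronic value. Zero-point energy is the energy of vibration that a molecule retains even at absolute zero. With that term included, the saddle point stands at a barrier in electronic energy with zero-point energy above the reactant at its lowest located minimum at ωB97M-V/def2-TZVP//B3LYP-D3(BJ)/def2-SVP in the gas phase that comes to 46.9 kcal/mol. Counted as a shift, going from electronic energy to electronic energy with zero-point energy at B3LYP-D3(BJ)/def2-SVP in the gas phase lowers the barrier, counted from the reactant at its lowest located minimum, by 1.1 kcal/mol. Enthalpy comes next, with a barrier in enthalpy above the reactant at its lowest located minimum at ωB97M-V/def2-TZVP//B3LYP-D3(BJ)/def2-SVP in the gas phase that comes to 46.5 kcal/mol. As a shift, going from electronic energy to enthalpy at B3LYP-D3(BJ)/def2-SVP in the gas phase lowers the barrier, counted from the reactant at its lowest located minimum, by 1.5 kcal/mol. Free energy brings a barrier in free energy (harmonic, 1 atm) above the reactant at its lowest located minimum at ωB97M-V/def2-TZVP//B3LYP-D3(BJ)/def2-SVP in the gas phase that comes to 48.1 kcal/mol. The treatment of the low modes enters here, and the value becomes a barrier in free energy (low modes after Grimme, 1 atm) above the reactant at its lowest located minimum at ωB97M-V/def2-TZVP//B3LYP-D3(BJ)/def2-SVP in the gas phase that comes to 47.7 kcal/mol. The standard state is the remaining choice, which brings a barrier in free energy (harmonic, 1 M) above the reactant at its lowest located minimum at ωB97M-V/def2-TZVP//B3LYP-D3(BJ)/def2-SVP in the gas phase that comes to 48.1 kcal/mol, and beside it stands a barrier in free energy (low modes after Grimme, 1 M) above the reactant at its lowest located minimum at ωB97M-V/def2-TZVP//B3LYP-D3(BJ)/def2-SVP in the gas phase that comes to 47.7 kcal/mol.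

What happens when the geometries stay fixed and the level changes? With the saddle point and the minima on both sides kept as optimised at B3LYP-D3(BJ)/def2-SVP, the barrier in electronic energy above the reactant at its lowest located minimum in the gas phase comes to 50.3 kcal/mol at B3LYP-D3(BJ)/def2-SVP, 51.3 kcal/mol at B3LYP/6-31G(d), 49.0 kcal/mol at B3LYP-D3(BJ)/def2-TZVP, 51.0 kcal/mol at ωB97X-D/def2-SVP and 48.0 kcal/mol at ωB97M-V/def2-TZVP. Two of these values can also be read as shifts. In one comparison, going from B3LYP-D3(BJ)/def2-SVP to B3LYP-D3(BJ)/def2-TZVP//B3LYP-D3(BJ)/def2-SVP, in electronic energy in the gas phase, lowers the barrier, counted from the reactant at its lowest located minimum, by 1.3 kcal/mol. In the other, going from B3LYP-D3(BJ)/def2-SVP to ωB97X-D/def2-SVP//B3LYP-D3(BJ)/def2-SVP, in electronic energy in the gas phase, moves the barrier, counted from the reactant at its lowest located minimum, by 0.7 kcal/mol, which counts as about the same.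

The medium enters last, through four continuum treatments of two solvents. The first pair of comparisons concerns one solvent: going from the gas phase to a conductor-like polarizable continuum model of acetonitrile at B3LYP-D3(BJ)/def2-SVP, in electronic energy, moves the barrier, counted from the reactant at its lowest located minimum, by 0.6 kcal/mol, which counts as about the same, and going from the gas phase to the SMD (solvation model based on density) continuum model of acetonitrile at B3LYP-D3(BJ)/def2-SVP, in electronic energy, moves the barrier, counted from the reactant at its lowest located minimum, by 0.4 kcal/mol, which counts as about the same. The second pair concerns the other solvent: going from the gas phase to a conductor-like polarizable continuum model of toluene at B3LYP-D3(BJ)/def2-SVP, in electronic energy, moves the barrier, counted from the reactant at its lowest located minimum, by 0.3 kcal/mol, which counts as about the same, and going from the gas phase to the SMD (solvation model based on density) continuum model of toluene at B3LYP-D3(BJ)/def2-SVP, in electronic energy, moves the barrier, counted from the reactant at its lowest located minimum, by 0.1 kcal/mol, which counts as about the same.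

What remains is where the step leads, the product with Si6 on C5. The step has a reaction energy in electronic energy between the minima at the two ends of the path at B3LYP-D3(BJ)/def2-SVP in the gas phase that comes to 2.8 kcal/mol. It also has a reaction energy in electronic energy between the minima at the two ends of the path at ωB97M-V/def2-TZVP//B3LYP-D3(BJ)/def2-SVP in the gas phase that comes to 2.6 kcal/mol.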